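Two bonds have to change in `C[Se@@:9](=[O:1])[CH2:4]/[CH:7]=[CH:2]/c1cccc(C(F)(F)F)c1>>C[Se:9][O:1][C@@H:2](c1cccc(C(F)(F)F)c1)[CH:7]=[CH2:4]`: C2-O1 forms and C4-Se9 breaks. As drawn, from left to right, this step is a [2,3]-sigmatropic rearrangement of an allylic sulfoxide or selenoxide (the Mislow-Evans type).

Read the drawing from the left. Selenium carries a methyl group, O1 and the methylene carbon C4. C4 is joined to C7, and C7 is double-bonded to C2, which bears the ring with the trifluoromethyl group. On the right, O1 is bonded to both selenium and C2, and C4 has become the end of a terminal alkene. So the double bond has shifted along the three carbons: C7-C4 rises to a double bond and C2-C7 drops to a single bond. Se9-O1 drops to a single bond as well.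

At the saddle point the reacting atoms O1, Se9, C4, C7 and C2 form a ring of five atoms. That structure and the minima on both sides were optimised at B3LYP-D3(BJ)/def2-SVP in the gas phase. The other levels are single points on those same geometries. Anyone planning around this step has two plain questions. How high is the barrier? And how far does that number differ from level to level?

Energies are given in electronic energy at B3LYP-D3(BJ)/def2-SVP in the gas phase and a barrier is counted from the minimum at the reactant end of the path, unless something else is named. The calculation starts from an 8.2 kcal/mol barrier in electronic energy above the minimum at the reactant end of the path at B3LYP-D3(BJ)/def2-SVP in the gas phase. The first single point swaps the basis set and gives an 8.5 kcal/mol barrier in electronic energy above the minimum at the reactant end of the path at B3LYP-D3(BJ)/6-31G(d)//B3LYP-D3(BJ)/def2-SVP in the gas phase. The second stays with that basis set and gives a 13.9 kcal/mol barrier in electronic energy above the minimum at the reactant end of the path at M06-2X/6-31G(d)//B3LYP-D3(BJ)/def2-SVP in the gas phase. The third takes another basis set and gives a 16.8 kcal/mol barrier in electronic energy above the minimum at the reactant end of the path at M06-2X/def2-TZVP//B3LYP-D3(BJ)/def2-SVP in the gas phase. The fourth takes the basis set of the geometry's own level and gives a 15.1 kcal/mol barrier in electronic energy above the minimum at the reactant end of the path at ωB97X-D/def2-SVP//B3LYP-D3(BJ)/def2-SVP in the gas phase.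

Now the two ends of the path, the selenium compound on the left and the terminal alkene on the right. The optimised structures give a -13.7 kcal/mol reaction energy in electronic energy between the minima at the two ends of the path at B3LYP-D3(BJ)/def2-SVP in the gas phase. The first single point has a -13.1 kcal/mol reaction energy in electronic energy between the minima at the two ends of the path at B3LYP-D3(BJ)/6-31G(d)//B3LYP-D3(BJ)/def2-SVP in the gas phase. The second has a -19.7 kcal/mol reaction energy in electronic energy between the minima at the two ends of the path at M06-2X/6-31G(d)//B3LYP-D3(BJ)/def2-SVP in the gas phase. The third has a -12.2 kcal/mol reaction energy in electronic energy between the minima at the two ends of the path at M06-2X/def2-TZVP//B3LYP-D3(BJ)/def2-SVP in the gas phase. The fourth has a -16.6 kcal/mol reaction energy in electronic energy between the minima at the two ends of the path at ωB97X-D/def2-SVP//B3LYP-D3(BJ)/def2-SVP in the gas phase.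

How far does each barrier stand from the one at the geometry's own level? Take the single points in the same order. For the first, going from B3LYP-D3(BJ)/def2-SVP to B3LYP-D3(BJ)/6-31G(d)//B3LYP-D3(BJ)/def2-SVP, in electronic energy in the gas phase, moves the barrier, counted from the minimum at the reactant end of the path, by 0.3 kcal/mol: the two values count as about the same. For the second, going from B3LYP-D3(BJ)/def2-SVP to M06-2X/6-31G(d)//B3LYP-D3(BJ)/def2-SVP, in electronic energy in the gas phase, raises the barrier, counted from the minimum at the reactant end of the path, by 5.7 kcal/mol. For the third, going from B3LYP-D3(BJ)/def2-SVP to M06-2X/def2-TZVP//B3LYP-D3(BJ)/def2-SVP, in electronic energy in the gas phase, raises the barrier, counted from the minimum at the reactant end of the path, by 8.6 kcal/mol. For the fourth, going from B3LYP-D3(BJ)/def2-SVP to ωB97X-D/def2-SVP//B3LYP-D3(BJ)/def2-SVP, in electronic energy in the gas phase, raises the barrier, counted from the minimum at the reactant end of the path, by 6.9 kcal/mol.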